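In `C[C:2](=O)[O:4]/[CH:7]=[N:9]/c1ccc(C(F)(F)F)cc1>>C[C:2](=O)[N:9](c1ccc(C(F)(F)F)cc1)[CH:7]=[O:4]`, C2 is the carbonyl carbon of an acetyl group: it carries a methyl group and a doubly bonded oxygen, and its remaining bond goes to O4. O4 links this acetyl group to C7. C7 carries one hydrogen and is doubly bonded to N9. N9 carries an aryl ring with a trifluoromethyl group in the para position, and in the reactant it has no bond to C2.

What stands at these same atoms in the product? C2 still has its methyl group and its doubly bonded oxygen, and its remaining bond now goes to N9. N9 still has the aryl ring and is now singly bonded to C2 and to C7. C7 still has its hydrogen and is now doubly bonded to O4. N9 thus bears an acetyl group, a formyl group and the aryl ring.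

Does anything enter or leave? Reactant and product hold the same atoms, so this is a rearrangement within one molecule. The methyl group, the aryl ring with its trifluoromethyl group and the hydrogen on C7 all stay on the atoms that carried them. The oxygen doubly bonded to C2 stays doubly bonded there too.

How are the reacting atoms connected at the start? In the reactant they form an open chain: N9 to C7, C7 to O4, O4 to C2. The new bond N9-C2 joins the two ends of this chain. O4 loses its bond to C2 and keeps its bond to C7. The acetyl group therefore changes its point of attachment from O4 to N9, and the carbon C7 stays bonded to both of these atoms.

How high is the barrier between these two structures?

Energies are electronic, at B3LYP-D3(BJ)/def2-SVP; the barrier is counted from the minimum at the reactant end of the path; each number in a solvent rests on single points at the gas-phase geometries and is set against the gas phase; 0.5 kcal/mol or less counts as about the same. The calculation finds for this step a barrier of 18.5 kcal/mol in the gas phase.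

The conductor-like model lowers the barrier by 0.5 kcal/mol in acetonitrile and lowers it by 0.3 kcal/mol in toluene: both count as about the same as in the gas phase. SMD lowers the barrier by 1.1 kcal/mol in acetonitrile and lowers it by 1.0 kcal/mol in toluene. The two continuum models part most for toluene: SMD gives a barrier 0.7 kcal/mol lower than the conductor-like model.

The charges are IAO charges. The labelled atoms are the acetyl carbon C2, the linking oxygen O4, the hydrogen-bearing carbon C7 and the aryl-bearing nitrogen N9: at them N9-C2 forms, O4-C2 breaks, C7-O4 rises to a double bond and C7-N9 drops to a single bond. Signs aside, the labelled atoms bear 0.12 e more charge at the transition state than at the reactant end of the path. Take 100 steps computed alike whose labelled atoms bear over 0.10 e more charge, signs aside, at the transition state: acetonitrile in the conductor-like model lowers the barrier in 62 of them, leaves it about the same in 21 and raises it in 17; this step is among the 21 with about the same barrier; in SMD acetonitrile lowers this step's barrier.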